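Fork, for my own later use: the same two starting structures feed both paths, and only the pairing of the atoms differs. The azide is `Fc1c(F)c(F)c([N:5]=[N+:7]=[N-:2])c(F)c1F` and the alkyne is `C1CC1[C:1]#[CH:4]`. In the azide, N5 carries the pentafluorophenyl ring, N7 stands in the middle of the chain and N2 is the terminal nitrogen. In the alkyne, C1 carries the cyclopropyl ring and C4 carries the hydrogen.

Both ends of the azide chain have to bond to the two carbons of the triple bond, and either way a five-membered triazole ring closes. Two bonds form on each path and none breaks. The whole question is which nitrogen goes to which carbon.

The substituted carbon at terminal nitrogen path is drawn as `Fc1c(F)c(F)c([N:5]=[N+:7]=[N-:2])c(F)c1F.C1CC1[C:1]#[CH:4]>>Fc1c(F)c(F)c(-[n:5]2[n:7][n:2][c:1](C3CC3)[cH:4]2)c(F)c1F`. Here N5-C4 forms and N2-C1 forms. In the product `Fc1c(F)c(F)c(-[n:5]2[cH:4][c:1](C3CC3)[n:2][n:7]2)c(F)c1F` the cyclopropyl-bearing carbon C1 is bonded to the terminal nitrogen N2, and the hydrogen-bearing carbon C4 is bonded to N5. The substituted carbon at substituted nitrogen path is drawn as `Fc1c(F)c(F)c([N:5]=[N+:7]=[N-:2])c(F)c1F.C1CC1[C:1]#[CH:4]>>Fc1c(F)c(F)c(-[n:5]2[n:7][n:2][cH:4][c:1]2C2CC2)c(F)c1F`. Here N5-C1 forms and N2-C4 forms. In the product `Fc1c(F)c(F)c(-[n:5]2[n:7][n:2][cH:4][c:1]2C2CC2)c(F)c1F` C1 is bonded directly to N5, the nitrogen that carries the fluorinated ring, and the two rings are attached to neighbouring ring atoms.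

Open questions. Are the two new bonds of one path equally long at the transition state? Which pairing has the lower barrier, and by how much? Do the two products differ in energy? How far along is each transition state? Do the charges on the reacting atoms differ between the two saddle points?

By bond order is meant the Wiberg bond order in the IAO basis, by charge the IAO charge, at B3LYP-D3(BJ)/def2-SVP.

Take the substituted carbon at terminal nitrogen path to its saddle point. Two contacts are forming there, one at each end of the azide. Are they of equal length? N5-C4 at the transition state of the substituted carbon at terminal nitrogen path, 2.22 Å, is longer than N2-C1, 2.12 Å. Now the same question for the other pairing, where the contacts are N5-C1 and N2-C4. N2-C4 at the transition state of the substituted carbon at substituted nitrogen path, 2.08 Å, is shorter than N5-C1, 2.30 Å.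

With both saddle points in view, the question of height comes next. Unless something else is named, barriers are counted from the separated molecules and given in electronic energy, in the gas phase, at ωB97M-V/def2-TZVP//B3LYP-D3(BJ)/def2-SVP. What does the calculation give for the two barriers? From the substituted carbon at terminal nitrogen path to the substituted carbon at substituted nitrogen path the barrier in electronic energy above the separated molecules at ωB97M-V/def2-TZVP//B3LYP-D3(BJ)/def2-SVP in the gas phase goes down by 1.5 kcal/mol, from 18.1 kcal/mol to 16.6 kcal/mol. As for the fork itself, the substituted carbon at substituted nitrogen path is favoured over the substituted carbon at terminal nitrogen path, of the paths computed.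

Turning to the two products, the reaction energy in electronic energy between the separate, relaxed molecules of the two sides at ωB97M-V/def2-TZVP//B3LYP-D3(BJ)/def2-SVP in the gas phase on the substituted carbon at terminal nitrogen path, -71.2 kcal/mol, and that on the substituted carbon at substituted nitrogen path, -72.2 kcal/mol, are about the same.

Back to the saddle points, one question at a time. How far along are they on the way from reactants to products? The transition state is early in both paths. Within the substituted carbon at terminal nitrogen path, how do the two new bonds stand against each other in progress, whatever their lengths? At the transition state of the substituted carbon at terminal nitrogen path, N2-C1 and N5-C4 are about equally far along.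

What about the charges? Start with N5, the nitrogen that carries the ring, on both paths: the calculation has N5 with a charge of -0.18 e at the transition state of the substituted carbon at terminal nitrogen path and N5 with a charge of -0.20 e at the transition state of the substituted carbon at substituted nitrogen path. The terminal nitrogen N2 comes next: the charge on N2 at the transition state of the substituted carbon at terminal nitrogen path, -0.12 e, and that at the transition state of the substituted carbon at substituted nitrogen path, -0.11 e, are about the same. The alkyne carbons come then, and the optimised structures show C4 with a charge of -0.19 e at the transition state of the substituted carbon at terminal nitrogen path and C1 with a charge of -0.02 e. The other pairing has C1 with a charge of 0.02 e at the transition state of the substituted carbon at substituted nitrogen path and C4 with a charge of -0.22 e.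

How far does the gap hang on the method used for the energies? The barrier in electronic energy above the separated molecules at B3LYP-D3(BJ)/def2-SVP in the gas phase on the substituted carbon at substituted nitrogen path, 10.4 kcal/mol, is lower than that on the substituted carbon at terminal nitrogen path, 12.2 kcal/mol.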